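The reactant `[CH3:6][O:3][CH2:7][N:9]=[CH2:1]` is a chain. At one end stands a methyl group, C6, which carries H6 and is joined to the ether oxygen O3. O3 is joined to the methylene carbon C7, and C7 to the imine nitrogen N9, which is doubly bonded to the terminal methylene C1. No further substituent sits on any of these atoms.

What must happen to reach `[NH+:9](=[CH2:1])[CH2-:7]` and `[O:3]=[CH2:6]`? The bond C6-H6 breaks, the bond N9-H6 forms, and the bond C7-O3 breaks. In the drawn products C6-O3 rises to a double bond, N9 bears a formal positive charge and C7 a formal negative one. The reacting atoms H6, C6, O3, C7 and N9 form a ring of five atoms at the transition state.

How would one expect this to run, judging by the structures alone? The forecaster reasoned that nothing in the reactant helps the step. It thought that the hydrogen on the methyl carbon is strongly bound and that the nitrogen lone pair is only weakly basic. The charge-separated product was expected to lie high in energy, with no group on C7 to steady it. The forecaster concluded that the transition state would be late and guessed its barrier on those grounds.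

On the sequence, the forecaster reasoned that the hydrogen transfer should come first, with the lone pair on nitrogen pulling at H6. By its final commitment C6-H6 would change before N9-H6. The forecaster thought that the carbon-oxygen bond would weaken enough to break only once nitrogen carries the hydrogen. It pictured a path that would run in two stages, a hydrogen transfer and then a fragmentation.

Two conventions are needed for following the path: barriers are counted from the minimum at the reactant end of the path; unless something else is named they are given in electronic energy, in the gas phase, at B3LYP-D3(BJ)/def2-SVP, and the bond orders are of Wiberg's kind, in the IAO basis.

Where do the three bonds stand in the middle of the stretch? Look at the oxygen's hold on C7 and at where H6 sits between its two partners: 49% into the stretch of the path in which the bonds change, the electronic energy at B3LYP-D3(BJ)/def2-SVP in the gas phase stands at 57.9 kcal/mol above the minimum at the reactant end of the path; N9-H6 is 1.77 Å long (bond order 0.10), C7-O3 is 2.11 Å long (0.54), C6-H6 is 1.13 Å long (0.82). The guess that the hydrogen transfer would come first does not hold: here C7-O3 is already much weakened while H6 still sits on C6.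

Where does the summit come? In the calculation the transition state comes at 68% of the stretch of the path in which the bonds change. Regarding its position, the blind forecast that the transition state would be late does not hold: judged by how far the bond changes have come, the transition state is central.

How high is it? The path's own top is a 68.8 kcal/mol barrier in electronic energy above the minimum at the reactant end of the path at B3LYP-D3(BJ)/def2-SVP in the gas phase. A single-point energy on the same geometries yields an 81.0 kcal/mol barrier in electronic energy above the minimum at the reactant end of the path at ωB97M-V/def2-TZVP//B3LYP-D3(BJ)/def2-SVP in the gas phase. The blind forecast of 55.0 kcal/mol for the barrier in electronic energy above the minimum at the reactant end of the path at B3LYP-D3(BJ)/def2-SVP in the gas phase was 13.8 kcal/mol too low.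

How do the two bonds to H6 relate? As for the hydrogen's two bonds, the blind forecast that C6-H6 would change before N9-H6 along the path does not hold: along the path C6-H6 and N9-H6 change together. The calculation also finds that at the transition state, C6-H6 and N9-H6 are about equally far along.

What of the shape of the whole path? The blind forecast that the path would run in two stages does not hold: along the path the bonds change in one stage.

What remains is the product end, where the thing to look at is whether H6 has settled on nitrogen and how much is left between C7 and O3: 98% into the stretch of the path in which the bonds change, the electronic energy at B3LYP-D3(BJ)/def2-SVP in the gas phase stands at 52.8 kcal/mol above the minimum at the reactant end of the path; N9-H6 is 1.04 Å long (bond order 0.81), C7-O3 is 2.42 Å long (0.09), C6-H6 is 1.89 Å long (0.06).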